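The question: for the step below, how far does the barrier differ from level to level while the structures stay as they were optimised?

In `FC(F)[C:2]#[N+:1][S-:7].CS[CH:8]=[CH2:9]>>CS[C@@H:8]1[C:2](C(F)F)=[N:1][S:7][CH2:9]1`, C2 carries a difluoromethyl group and is joined to N1, which bears the formal positive charge, and S7, on the other side of N1, bears the formal negative charge. In the second molecule, C8 carries a methylsulfanyl group through its sulfur, and C9 is a plain methylene end. The substituted carbon C8 meets C2, and the methylene end C9 meets S7. Two bonds form, C2-C8 and S7-C9. C8-C9 drops to a single bond, and C2-N1, drawn triple on the left, is drawn double on the right. The product is a five-membered ring of C2, N1, S7, C9 and C8, with the difluoromethyl group on C2, the methylsulfanyl group on C8 and no formal charges.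

As drawn, from left to right, this step is a 1,3-dipolar cycloaddition of a nitrile sulfide to an alkene.

The saddle point and the minima on both sides were optimised at B3LYP-D3(BJ)/def2-SVP, and every other level here is a single point on those geometries. What does each other level do to the barrier? How high does the barrier stand at each of them? What becomes of the reaction energy? Barriers are counted from the separated molecules; unless something else is named they are given in electronic energy, in the gas phase, at B3LYP-D3(BJ)/def2-SVP.

The first single point keeps the basis set and changes the functional. Set against B3LYP-D3(BJ)/def2-SVP, PBE0-D3(BJ)/def2-SVP//B3LYP-D3(BJ)/def2-SVP moves the barrier, counted from the separated molecules, by 0.6 kcal/mol, which counts as about the same, both in electronic energy in the gas phase. The second also keeps that basis set, with a different functional again. Set against B3LYP-D3(BJ)/def2-SVP, ωB97X-D/def2-SVP//B3LYP-D3(BJ)/def2-SVP raises the barrier, counted from the separated molecules, by 4.1 kcal/mol, both in electronic energy in the gas phase. The third has the functional of the second and a different basis set. Set against B3LYP-D3(BJ)/def2-SVP, ωB97X-D/6-311+G(d,p)//B3LYP-D3(BJ)/def2-SVP raises the barrier, counted from the separated molecules, by 5.9 kcal/mol, both in electronic energy in the gas phase.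

Now the barriers themselves, in the same order. The geometry's own level gives a barrier in electronic energy above the separated molecules at B3LYP-D3(BJ)/def2-SVP in the gas phase that comes to 2.1 kcal/mol. The single point named first gives a barrier in electronic energy above the separated molecules at PBE0-D3(BJ)/def2-SVP//B3LYP-D3(BJ)/def2-SVP in the gas phase that comes to 1.5 kcal/mol and a barrier in electronic energy above the complex of the two partners at PBE0-D3(BJ)/def2-SVP//B3LYP-D3(BJ)/def2-SVP in the gas phase that comes to 10.7 kcal/mol. Keep basis-set superposition in mind: with a double-zeta basis, partners that sit close use each other's basis functions, so the complex and the saddle point both come out a few kcal/mol too low relative to the separated molecules. Two levels remain, and they share one functional. The calculation next has a barrier in electronic energy above the separated molecules at ωB97X-D/def2-SVP//B3LYP-D3(BJ)/def2-SVP in the gas phase that comes to 6.2 kcal/mol. The last single point has a barrier in electronic energy above the separated molecules at ωB97X-D/6-311+G(d,p)//B3LYP-D3(BJ)/def2-SVP in the gas phase that comes to 8.0 kcal/mol.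

The reaction energies come in the same order of levels. The geometry's own level has a reaction energy in electronic energy between the separate, relaxed molecules of the two sides at B3LYP-D3(BJ)/def2-SVP in the gas phase that comes to -50.6 kcal/mol, and the next single point has a reaction energy in electronic energy between the separate, relaxed molecules of the two sides at PBE0-D3(BJ)/def2-SVP//B3LYP-D3(BJ)/def2-SVP in the gas phase that comes to -59.4 kcal/mol. The two remaining levels give a reaction energy in electronic energy between the separate, relaxed molecules of the two sides at ωB97X-D/def2-SVP//B3LYP-D3(BJ)/def2-SVP in the gas phase that comes to -56.9 kcal/mol and a reaction energy in electronic energy between the separate, relaxed molecules of the two sides at ωB97X-D/6-311+G(d,p)//B3LYP-D3(BJ)/def2-SVP in the gas phase that comes to -55.4 kcal/mol.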